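Notes to self on the carboxyl shift. Start with what is drawn. The reactant is `[H]/N=C\[C:8](=[C:3]=C)[NH:9][C:2](=O)O`. N9 carries one hydrogen and the carboxyl carbon C2, which has its carbonyl oxygen and its hydroxyl group. N9 is bonded to C8. C8 bears an imine carbon as its other substituent and is doubly bonded to C3, the middle carbon of an allene whose outer end is a methylene group. The product is `[H]/N=C\[C:8]([C:3](=C)[C:2](=O)O)=[N:9]/[H]`. There C2 sits on C3, C3 keeps its double bond to the methylene end, and N9 has become an imine nitrogen on C8.

The bond list read off the drawings: C2-C3 forms, C2-N9 breaks, C8-N9 rises to a double bond, C8-C3 drops to a single bond. The reacting atoms N9, C8, C3 and C2 form a ring of four atoms at the transition state.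

What would one expect with only the structures at hand? The forecaster reasoned that a four-membered array should cost energy. It thought that the middle allene carbon could act as a nucleophile toward the carbonyl carbon, and that the nitrogen could leave by relaxing into the imine. The forecaster judged that these helps would be offset by the carboxyl group twisting away from nitrogen with nothing around to stabilise charge separation, and its barrier guess would follow from that balance. For the sequence the forecaster reasoned as for an acyl transfer: C3 should reach C2 and build up carbon-carbon bonding, and only then would the bond to nitrogen lengthen decisively. The forecaster inferred that the saddle point should be central, since forming would be advanced while cleavage would only have started. It also pictured a path in two stages, with the nitrogen-carbon cleavage expected to finish behind the saddle.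

Now along the path. Conventions to keep straight: what follows is electronic energy at B3LYP-D3(BJ)/def2-SVP in the gas phase wherever nothing else is named, with each barrier counted from the minimum at the reactant end of the path. Also, bond orders are Wiberg bond orders in the IAO basis.

What to look at on the way in is the gap between C2 and C3 and the state of the carbamate bond: at 26% of the stretch of the path in which the bonds change the electronic energy at B3LYP-D3(BJ)/def2-SVP in the gas phase is 24.1 kcal/mol above the minimum at the reactant end of the path, with C2-C3 at 2.41 Å (bond order 0.03), C2-N9 at 1.44 Å (0.98).

Next thing to check is the top of the profile, same two bonds. In the calculation, at 53% of that stretch the energy is 58.0 kcal/mol, with C2-C3 at 1.92 Å (bond order 0.48), C2-N9 at 1.55 Å (0.76). That point is the saddle, as the transition state lies at 53% of the stretch of the path in which the bonds change. On where it sits: the blind forecast that the transition state would be central holds: judged by how far the bond changes have come, the transition state is central.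

How high is the climb? The path's own level has a 58.0 kcal/mol barrier in electronic energy above the minimum at the reactant end of the path at B3LYP-D3(BJ)/def2-SVP in the gas phase. The single-point check comes out as a 59.0 kcal/mol barrier in electronic energy above the minimum at the reactant end of the path at ωB97M-V/def2-TZVP//B3LYP-D3(BJ)/def2-SVP in the gas phase. As for the height, the blind forecast of 36.0 kcal/mol for the barrier in electronic energy above the minimum at the reactant end of the path at B3LYP-D3(BJ)/def2-SVP in the gas phase came out 22.0 kcal/mol too low.

Do the two bonds go one by one? Two markers are available: C2-C3 is half changed at 53% of the stretch of the path in which the bonds change, and C2-N9 is half changed at 64% of that stretch. Concerning the sequence, the blind forecast that C2-C3 would change before C2-N9 along the path has the numbers leaning in its favour: they put C2-C3 ahead, though not by enough on every measure for a firm call.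

The forecast that the path would run in two stages does not hold: the path runs in one stage.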